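`CC[N+:7](=[CH2:1])[O-:9].Fc1ccccc1[C:5]#[CH:2]>>CC[N:7]1[CH2:1][CH:2]=[C:5](c2ccccc2F)[O:9]1`

`CC[N+:7](=[CH2:1])[O-:9].FC(F)[C:5]#[CH:2]>>CC[N:7]1[CH2:1][CH:2]=[C:5](C(F)F)[O:9]1`

Read from left to right, both reactions drawn here are of one class: each is a 1,3-dipolar cycloaddition of a nitrone to an alkyne.

The single change between the two structures is the group on C5 of the alkyne: the 2-fluorophenyl member carries a benzene ring there, bonded through the ring carbon next to the one bearing fluorine, and the difluoromethyl member carries one carbon with two fluorines and one hydrogen. C5 is joined by a triple bond to C2, which bears a hydrogen in both alkynes. The nitrone is the same molecule in both members: C1 is a methylene end doubly bonded to N7, N7 bears an ethyl group and a positive formal charge, and O9 bears a negative formal charge. Two bonds form in each reaction, C1-C2 and O9-C5, and no bond is drawn as breaking. C1-N7 drops to a single bond, and C2-C5 is a double bond in the product. The changed group thus sits directly on an atom that gains a bond. Each product has no formal charges and contains a five-membered ring running through N7, C1, C2, C5 and O9, with the ethyl group on N7 and the member's own group on C5.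

For either member a barrier is the height above the separated molecules; the numbers compared are electronic energies in the gas phase; the energies at both levels rest on the geometries optimised at B3LYP-D3(BJ)/def2-SVP; a gap is called only where it is larger than 1.0 kcal/mol.

For the 2-fluorophenyl member the barrier at B3LYP-D3(BJ)/def2-SVP is 6.1 kcal/mol, for the difluoromethyl member it is 3.1 kcal/mol, a gap of 3.0 kcal/mol with the difluoromethyl member as the lower.

At ωB97M-V/def2-TZVP the calculation gives 12.6 kcal/mol for the 2-fluorophenyl member and 8.7 kcal/mol for the difluoromethyl member; the gap is 3.9 kcal/mol, and the lower barrier is the difluoromethyl member's.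

The 2-fluorophenyl member's barrier moves by +6.5 kcal/mol from B3LYP-D3(BJ)/def2-SVP to ωB97M-V/def2-TZVP, the difluoromethyl member's by +5.6 kcal/mol; with its sign, as the difluoromethyl member's barrier less the 2-fluorophenyl member's, the gap reads -3.0 kcal/mol and then -3.9 kcal/mol: a move of 0.9 kcal/mol.

Across 258 counted pairs of 264 reactions in this class, a barrier's move has a median size of 4.9 kcal/mol, a gap's move one of 0.5 kcal/mol, and eight of ten gaps move by no more than 1.0 kcal/mol; of the 180 pairs whose gap is called at B3LYP-D3(BJ)/def2-SVP, the order at ωB97M-V/def2-TZVP is the same in 148, the reverse in 1 and too close to call in 31; the count takes in this pair too.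

Turning to a further pair of the class, what the gap is at B3LYP-D3(BJ)/def2-SVP serves as the estimate at ωB97M-V/def2-TZVP, and eight of ten stay within 1.0 kcal/mol of that; the barriers themselves move at least twice as far: 4.9 kcal/mol in the median against 0.5 kcal/mol; these numbers leave aside how near either level comes to the truth.

This pair's own move of the gap, 0.9 kcal/mol, lies within the 1.0 kcal/mol that covers eight cases of ten; and the order stands: the lower barrier is the difluoromethyl member's at B3LYP-D3(BJ)/def2-SVP and at ωB97M-V/def2-TZVP.

How often such an estimate holds was counted on some computed cases of the class; for further cases it may hold less often.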